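`CCC/[N:6]=[CH:2]/[N:3](C)[C:4](C)=O`

On N3 of the reactant sit a methyl group and an acetyl group, and on N6 a propyl group, in the reaction `CCC/[N:6]=[CH:2]/[N:3](C)[C:4](C)=O>>CCC[N:6](/[CH:2]=[N:3]/C)[C:4](C)=O`. The step drawn here, read from left to right, is a 1,3-shift of an acyl group between the two nitrogens of an amidine. The reactant holds no ring: its reacting atoms lie in an open chain, N6, C2, N3, with C4 attached at N3. C2 stands between the two nitrogens and bears one hydrogen; it is joined to N6 by a double bond and to N3 by a single bond. N6 has two neighbours, the first carbon of the propyl group and C2, and carries no acyl group. N3 has three neighbours: C2, the carbon of its methyl group and C4. C4 is the carbonyl carbon of the acetyl group, and besides N3 it bears a methyl group and a doubly bonded oxygen atom. Every atom is uncharged as drawn. Between the two sides one bond forms and one breaks. C4-N6 forms and C4-N3 breaks, so the acetyl group passes from N3 to N6 as a unit, its methyl group and oxygen atom untouched. N3-C2 rises to a double bond and C2-N6 drops to a single bond. In the product N6 bears three groups, propyl, acetyl and C2, while N3 bears its methyl group and the double bond to C2. C2 still bears its hydrogen, and the propyl and methyl groups stay on their nitrogens. On geometries from B3LYP-D3(BJ)/def2-SVP throughout: electronic energies in the gas phase, with barriers from the reactant at its lowest located minimum. From M06-2X/def2-TZVP to ωB97M-V/def2-TZVP this step's barrier goes from 42.0 kcal/mol to 40.3 kcal/mol: by -1.7 kcal/mol. Of its class 59 steps are computed alike: for them that move has a median of -1.8 kcal/mol, and eight of ten lie between -2.1 kcal/mol and -1.3 kcal/mol: this step lies inside that span. The barrier at M06-2X/def2-TZVP with the class's median added came within 0.5 kcal/mol of the barrier at ωB97M-V/def2-TZVP in eight of ten or more of these steps: allow for as much on a next step of the class. This step's own sum, 40.2 kcal/mol, misses its barrier at ωB97M-V/def2-TZVP by 0.1 kcal/mol: within the allowance; with nothing added the two barriers lie 1.7 kcal/mol apart; this step is one of the 59 steps counted.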